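What a forecaster had in hand here was limited: the structures, the bonds that change, the level, the medium and the question asked. Energies, optimised distances and every other number of the calculation stayed out of its sight. The step as drawn is `C[CH:9]=[N+:3]=[N-:2].c1coc([C:1]#[CH:7])n1>>C[C@H:9]1[N:3]=[N:2][C:1](c2ncco2)=[CH:7]1`. The step drawn here, read from left to right, is a 1,3-dipolar cycloaddition of a diazo compound to an alkyne. Partner A is `C[CH:9]=[N+:3]=[N-:2]`, which bears N2, N3 and C9, and partner B is `[CH:7]#[C:1]c1ncco1`, which bears C1 and C7. In the drawing, C9 bonds to C7 and N2 bonds to C1, so two bonds form and a ring of five atoms closes through C9, N3, N2, C1 and C7. The methyl group stays on C9 and the oxazole ring stays on C1. C9-N3 drops to a single bond, and C1-C7 drops from a triple to a double bond.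

From these structures the forecaster reasoned that the methyl group on C9 should raise the frontier orbital of the dipole and make that carbon more nucleophilic. The oxazole ring was expected to lower the acceptor orbital of the alkyne. Such a pairing of donor and acceptor should make for an accessible barrier. The step should be strongly exothermic, and the forecaster concluded that the transition state would be early with both forming bonds still long. The forecaster expected the C9-C7 separation to be the shorter of the two since the carbon end of the dipole should be the more nucleophilic and C7 the more accessible terminus. That should leave N2-C1 lagging at a longer separation.

The calculation locates a saddle point with a single imaginary frequency of 429i cm-1, and the path runs in one stage. The two reacting distances are the natural place to begin. Between the two carbons, the optimised structure has C9-C7 measuring 2.17 Å at the transition state, and the forecast of 2.25 Å for C9-C7 turned out 0.08 Å too long, which counts as a hit. Across the other reacting pair stands N2-C1 measuring 2.53 Å; the forecast of 2.58 Å for N2-C1 turned out 0.05 Å too long, which counts as a hit. Once the ring has closed, the same two contacts come to C9-C7 measuring 1.49 Å at the product end of the path and N2-C1 measuring 1.44 Å.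

Distance is one measure of progress and electron sharing another; for the second, the charges are IAO charges and the bond orders are of Wiberg's kind, in the IAO basis, at B3LYP-D3(BJ)/def2-SVP. The two new contacts carry a C9-C7 bond order of 0.33 at the transition state and an N2-C1 bond order of 0.17. Within the partners the structure keeps a C9-N3 bond order of 1.29, a C7-C1 bond order of 2.52 and an N3-N2 bond order of 2.33. The charges on the four reacting atoms can be followed over the same stretch of path. Partner A starts with a charge of -0.24 e on C9 at the reactant end of the path and arrives with a charge of -0.12 e on C9 at the transition state. Its terminal nitrogen carries a charge of -0.18 e on N2 at the reactant end of the path and then a charge of -0.09 e on N2 at the transition state. Partner B starts with a charge of -0.17 e on C7 at the reactant end of the path and arrives with a charge of -0.20 e on C7 at the transition state. Its substituted carbon carries a charge of -0.03 e on C1 at the reactant end of the path and then a charge of -0.08 e on C1 at the transition state. Set against the whole path, C9-C7 stands at 32% of its change in bond order, and N2-C1 stands at 16% of its change in bond order. Of the stretching of the two forming bonds in the imaginary mode, C9-C7 makes up 74%. The two forming bonds have made 24% of their change in bond order on average at the transition state, and the blind forecast that the transition state would be early holds: the saddle point is early.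

Energies enter here, and the level is ωB97M-V/def2-TZVP//B3LYP-D3(BJ)/def2-SVP in the gas phase, the energies are given in electronic energy and a barrier is counted from the separated molecules, unless something else is named. Across the step as a whole the calculation has a -61.8 kcal/mol reaction energy in electronic energy between the separate, relaxed molecules of the two sides at ωB97M-V/def2-TZVP//B3LYP-D3(BJ)/def2-SVP in the gas phase. The barrier can be taken apart into the cost of deforming each partner and what the deformed partners gain from each other. The 12.9 kcal/mol of electronic energy to distort partner A, the 7.5 kcal/mol of electronic energy to distort partner B and the electronic interaction energy of -12.1 kcal/mol between them add up to the barrier of 8.3 kcal/mol in electronic energy above the separated molecules at B3LYP-D3(BJ)/def2-SVP in the gas phase. The barrier, counted from the separated molecules, falls by 1.6 kcal/mol on the way from the gas phase into the SMD (solvation model based on density) continuum model of acetonitrile, at B3LYP-D3(BJ)/def2-SVP, in electronic energy. The barrier, counted from the separated molecules, moves by 0.7 kcal/mol on the way from the gas phase into the SMD (solvation model based on density) continuum model of toluene, at B3LYP-D3(BJ)/def2-SVP, in electronic energy: the two values count as about the same. The remaining question is how high the barrier stands across the methods applied. Keeping the structures of the saddle point and of the minima on both sides as B3LYP-D3(BJ)/def2-SVP gave them, the barrier in electronic energy above the separated molecules in the gas phase is 8.3 kcal/mol at B3LYP-D3(BJ)/def2-SVP, 10.1 kcal/mol at M06-2X/6-31G(d), 7.4 kcal/mol at PBE0-D3(BJ)/def2-SVP, 13.2 kcal/mol at ωB97X-D/def2-TZVP and 11.6 kcal/mol at ωB97M-V/def2-TZVP. The blind forecast of 14.0 kcal/mol for the barrier in electronic energy above the separated molecules at ωB97M-V/def2-TZVP//B3LYP-D3(BJ)/def2-SVP in the gas phase turned out 2.4 kcal/mol too high.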